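How high is the barrier for `O=C1CC[N+:5](=[CH2:8])[N-:6]1.CC(=O)N(C)[CH:4]=[CH2:1]>>CC(=O)N(C)[C@@H:4]1[CH2:8][N:5]2CCC(=O)[N:6]2[CH2:1]1`, and how much does that number depend on the level of theory?

Two bonds form here, C8-C4 and N6-C1, and nothing breaks outright: C8-N5 drops to a single bond and C4-C1 drops to a single bond. Look at the partners as drawn. In the five-membered ring of `[CH2:8]=[N+:5]1CCC(=O)[N-:6]1`, N5 carries the formal positive charge and the methylene carbon C8, while its neighbour N6 carries the formal negative charge and is bonded to the carbonyl carbon. In `[CH2:1]=[CH:4]N(C)C(C)=O`, C4 bears the amide nitrogen and C1 is the terminal methylene. The product `CC(=O)N(C)[C@@H]1CN2CCC(=O)N2C1` is neutral and has two five-membered rings that share the nitrogen-nitrogen bond. As drawn, from left to right, this step is a 1,3-dipolar cycloaddition of an azomethine imine to an alkene.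

The saddle point, of endo shape, and the minima on both sides were optimised at B3LYP-D3(BJ)/def2-SVP. Every other level here is a single point on those structures. Two questions are open. How high does the saddle point stand, and what does the reaction release? And how far do those two numbers differ from level to level?

Before any number, one convention: unless the sentence names something else, read every energy as electronic energy at B3LYP-D3(BJ)/def2-SVP in the gas phase and every barrier as measured from the separated molecules. For the climb to the saddle point, the calculation gives a barrier that comes to 9.9 kcal/mol above the separated molecules, in electronic energy at B3LYP-D3(BJ)/def2-SVP in the gas phase. The full step comes out with a -35.8 kcal/mol reaction energy between the separate, relaxed molecules of the two sides, in electronic energy at B3LYP-D3(BJ)/def2-SVP in the gas phase.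

Now keep the basis set and change the functional, which brings us to ωB97X-D/def2-SVP. This single point yields a barrier that comes to 10.7 kcal/mol above the separated molecules, in electronic energy at ωB97X-D/def2-SVP//B3LYP-D3(BJ)/def2-SVP in the gas phase. For the full step it has a -45.7 kcal/mol reaction energy between the separate, relaxed molecules of the two sides, in electronic energy at ωB97X-D/def2-SVP//B3LYP-D3(BJ)/def2-SVP in the gas phase. How does its barrier stand beside the first one? Set against B3LYP-D3(BJ)/def2-SVP, ωB97X-D/def2-SVP//B3LYP-D3(BJ)/def2-SVP moves the barrier, counted from the separated molecules, by 0.8 kcal/mol: the two values count as about the same; both barriers are in electronic energy in the gas phase.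

The remaining level, B3LYP/6-31G(d), has another basis set. Its single point yields a barrier that comes to 19.0 kcal/mol above the separated molecules, in electronic energy at B3LYP/6-31G(d)//B3LYP-D3(BJ)/def2-SVP in the gas phase. The full step there comes to a -28.0 kcal/mol reaction energy between the separate, relaxed molecules of the two sides, in electronic energy at B3LYP/6-31G(d)//B3LYP-D3(BJ)/def2-SVP in the gas phase. Once again, we set the barrier beside the first one: set against B3LYP-D3(BJ)/def2-SVP, B3LYP/6-31G(d)//B3LYP-D3(BJ)/def2-SVP raises the barrier, counted from the separated molecules, by 9.1 kcal/mol; both barriers are in electronic energy in the gas phase. Outside that comparison, ωB97M-V/def2-TZVP, which benchmarks usually find more accurate, gives this step a barrier of 13.8 kcal/mol and a reaction energy of -38.8 kcal/mol on the same geometries.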